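Let us start with what stands on the board. In the alkyne `C[C:5]#[C:8]Cc1ccccc1`, C5 carries a methyl group and C8 carries a benzyl group, and the triple bond joins these two carbons. In the other partner, `[CH:3]#[N+:6][NH-:7]`, C3 and N7 each carry one hydrogen. N6 sits between them with the formal positive charge, and N7 has the formal negative charge. We write the whole step as `[CH:3]#[N+:6][NH-:7].C[C:5]#[C:8]Cc1ccccc1>>C[c:5]1[cH:3][n:6][nH:7][c:8]1Cc1ccccc1`. As drawn, from left to right, this step is a 1,3-dipolar cycloaddition of a nitrile imine to an alkyne. Reading the drawing forward, C3-C5 is a new bond, and N7-C8 is a new bond. The product as drawn has a five-membered ring, with the methyl and benzyl groups on neighbouring ring carbons.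

How high should the climb be? The forecaster reasoned that the two alkyl groups would neither lower the alkyne's empty orbital nor raise its filled one appreciably. The forecaster expected only a modest frontier-orbital match from that, and it reasoned that the addition should be relatively slow. How far down should the step go? The forecaster expected a strongly exothermic step. It reasoned that two strong sigma bonds would replace weaker pi bonds, and it expected the new aromatic ring to add further driving force.

Now we turn to the calculation. For everything below, unless something else is named, barriers are counted from the separated molecules and given in electronic energy, in the gas phase, at ωB97M-V/def2-TZVP//B3LYP-D3(BJ)/def2-SVP. We find a 9.6 kcal/mol barrier above the separated molecules, in electronic energy at ωB97M-V/def2-TZVP//B3LYP-D3(BJ)/def2-SVP in the gas phase. The blind forecast of 18.0 kcal/mol for the barrier in electronic energy above the separated molecules at ωB97M-V/def2-TZVP//B3LYP-D3(BJ)/def2-SVP in the gas phase turned out 8.4 kcal/mol too high.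

Next we keep the geometries as they are and change only the method applied to them. With the saddle point and the minima on both sides kept as optimised at B3LYP-D3(BJ)/def2-SVP, the barrier in electronic energy above the separated molecules in the gas phase comes to 6.3 kcal/mol at B3LYP-D3(BJ)/def2-SVP, 11.2 kcal/mol at M06-2X/def2-TZVP, 10.1 kcal/mol at ωB97X-D/6-311+G(d,p), 12.0 kcal/mol at ωB97X-D/def2-TZVP and 9.6 kcal/mol at ωB97M-V/def2-TZVP. Let us take each of three of these against the geometry's own level. For the first, going from B3LYP-D3(BJ)/def2-SVP to M06-2X/def2-TZVP//B3LYP-D3(BJ)/def2-SVP, in electronic energy in the gas phase, raises the barrier, counted from the separated molecules, by 4.9 kcal/mol. For the second, going from B3LYP-D3(BJ)/def2-SVP to ωB97X-D/6-311+G(d,p)//B3LYP-D3(BJ)/def2-SVP, in electronic energy in the gas phase, raises the barrier, counted from the separated molecules, by 3.8 kcal/mol. For the third, going from B3LYP-D3(BJ)/def2-SVP to ωB97X-D/def2-TZVP//B3LYP-D3(BJ)/def2-SVP, in electronic energy in the gas phase, raises the barrier, counted from the separated molecules, by 5.7 kcal/mol.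

Last comes the surrounding medium, with two solvents and two continuum models of each. We begin with the first solvent, where the barrier, counted from the separated molecules, rises by 2.0 kcal/mol on the way from the gas phase into a conductor-like polarizable continuum model of toluene, at B3LYP-D3(BJ)/def2-SVP, in electronic energy. With its second model, the barrier, counted from the separated molecules, rises by 1.5 kcal/mol on the way from the gas phase into the SMD (solvation model based on density) continuum model of toluene, at B3LYP-D3(BJ)/def2-SVP, in electronic energy. Turning to the other solvent, the barrier, counted from the separated molecules, rises by 3.6 kcal/mol on the way from the gas phase into a conductor-like polarizable continuum model of acetonitrile, at B3LYP-D3(BJ)/def2-SVP, in electronic energy. With its second model, the barrier, counted from the separated molecules, rises by 3.0 kcal/mol on the way from the gas phase into the SMD (solvation model based on density) continuum model of acetonitrile, at B3LYP-D3(BJ)/def2-SVP, in electronic energy.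

Where does the step lead? We find a reaction energy that comes to -99.4 kcal/mol between the minima at the two ends of the path, in electronic energy at B3LYP-D3(BJ)/def2-SVP in the gas phase. Next comes a reaction energy that comes to -102.7 kcal/mol between the minima at the two ends of the path, in electronic energy at ωB97M-V/def2-TZVP//B3LYP-D3(BJ)/def2-SVP in the gas phase. We also have a reaction energy that comes to -109.7 kcal/mol between the separate, relaxed molecules of the two sides, in electronic energy at ωB97M-V/def2-TZVP//B3LYP-D3(BJ)/def2-SVP in the gas phase. The blind forecast of -60.0 kcal/mol for the reaction energy in electronic energy between the separate, relaxed molecules of the two sides at ωB97M-V/def2-TZVP//B3LYP-D3(BJ)/def2-SVP in the gas phase turned out 49.7 kcal/mol too high.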